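`CCC(=O)[N-:8][N+:7](C)=[CH2:6].COC[C:1]#[CH:5]>>CCC(=O)[N:8]1[N:7](C)[CH2:6][CH:5]=[C:1]1COC`

`CCC(=O)[N-:8][N+:7](C)=[CH2:6].c1csc([C:1]#[CH:5])c1>>CCC(=O)[N:8]1[N:7](C)[CH2:6][CH:5]=[C:1]1c1cccs1`

Taken from left to right as drawn, the one reaction is a 1,3-dipolar cycloaddition of an azomethine imine to an alkyne and so is the other.

One group is changed between the two reactions: the methoxymethyl member carries a methoxymethyl group on C1, and the 2-thienyl member carries a 2-thienyl ring there. On the left-hand side of each reaction stand two separate molecules. One is the azomethine imine, identical in both members: a methylene end, C6, is doubly bonded to N7, which bears a methyl group and the positive charge, and N8 bears the negative charge and a propanoyl group. The other is a terminal alkyne, with C1 triply bonded to C5, a hydrogen on C5 and the varied group on C1. On the right-hand side of each reaction stands one molecule, with a five-membered ring of N8, N7, C6, C5 and C1. It has two bonds that the left-hand side lacks: C6-C5 and N8-C1. The double bond C6-N7 drops to a single bond, the triple bond C5-C1 drops to a double bond, and the formal charges on N7 and N8 are gone. The changed group stands directly on C1 on both sides, and C1 is an atom whose bonds change. In the methoxymethyl member a methylene carbon ties the group to C1; in the 2-thienyl member it is the ring carbon next to sulfur.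

Lower means further towards the negative; at 1.0 kcal/mol or less apart, two reaction energies are too close to call; the structures of reactants and products were optimised once, at B3LYP-D3(BJ)/def2-SVP, and their harmonic frequencies come from that level too; neither the level nor the medium changes: each number is a reaction energy at B3LYP-D3(BJ)/def2-SVP in the gas phase; one definition serves both members: right-hand side less left-hand side, taken between the separate, relaxed molecules of the two sides; in the free energies the temperature is 298.15 K and each molecule is an ideal gas at 1 atm; a product that is one molecule has less free motion than the two reactants had, and only the free energy counts that loss of entropy.

In electronic energy the methoxymethyl member shows a reaction energy of -67.0 kcal/mol, the 2-thienyl member one of -62.2 kcal/mol; the two differ by 4.8 kcal/mol, with the methoxymethyl member the lower.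

Taken in free energy, the reaction energy is -48.9 kcal/mol in the methoxymethyl member's case and -44.0 kcal/mol in the 2-thienyl member's, so that the methoxymethyl member lies 4.9 kcal/mol lower.

Run the 2-thienyl member's reaction forwards and the methoxymethyl member's backwards, on paper: the energy of that exchange is the 2-thienyl member's reaction energy less the methoxymethyl member's.

On going from electronic energy to free energy the reaction energy of the methoxymethyl member shifts by +18.1 kcal/mol, the one of the 2-thienyl member by +18.2 kcal/mol; with its sign, the difference is +4.8 kcal/mol before and +4.9 kcal/mol after the change, 0.1 kcal/mol apart.

The count for this class covers 79 pairs built from 92 reactions: 0.7 kcal/mol is the median size of a difference's change, 17.6 kcal/mol that of a reaction energy's shift; in eight pairs out of ten the change is 1.1 kcal/mol or less; a lower member is named in electronic energy in 55 pairs; in free energy that member stays lower in 54, gives way in none, and the call is too close in 1; that count includes this pair.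

For one more pair from the class, the difference in electronic energy serves as the estimate in free energy, to within 1.1 kcal/mol eight times out of ten; of the 55 ranked pairs the ranking survives in 54; single reaction energies are shifted at least twice as much, 17.6 kcal/mol against 0.7 kcal/mol in the median; the counts compare one setting with the other and give no verdict on the harmonic treatment.

This pair: a change of 0.1 kcal/mol in the difference, within the 1.1 kcal/mol that covers eight pairs in ten; and the methoxymethyl member keeps the lower reaction energy from electronic energy to free energy.

How often such an estimate holds was counted on some computed cases of the class; for further cases it may hold less often.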